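`[CH:6]#[N+:4][NH-:3].C1C[CH:5]=[C:1](C2OCCO2)C1`

Five atoms form the ring in which the bonds change at the transition state: C6, N4 and N3 from one partner, C5 and C1 from the other. Check that against the drawing, and trust nothing else yet: `[CH:6]#[N+:4][NH-:3].C1C[CH:5]=[C:1](C2OCCO2)C1>>C1C[C@H:5]2[NH:3][N:4]=[CH:6][C@@:1]2(C2OCCO2)C1`. As drawn, from left to right, this step is a 1,3-dipolar cycloaddition of a nitrile imine to an alkene.

On the left, `[CH:6]#[N+:4][NH-:3]` is a chain of three heavy atoms. C6 carries a hydrogen and is drawn triple to N4, which bears the positive charge, and N3 carries a hydrogen and the negative charge. In `[CH:5]1=[C:1](C2OCCO2)CCC1`, C1 and C5 are the two ends of the double bond. C5 carries a hydrogen, and C1 carries a ring with two oxygen atoms. That double bond lies in a ring of five carbons.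

Two bonds form: C6-C1 and N3-C5. The labels fix that pairing, C6 with C1 and N3 with C5, and the drawing offers no other. C1-C5 drops to a single bond, and C6-N4 is drawn double on the right. On the right the formal charges are gone, N3 still holds its hydrogen, and C1 has four carbon neighbours. The new ring shares C1-C5 with the carbocycle.

A drawing carries bonds and charges; energies come from the calculation alone, and their terms deserve stating. What follows is electronic energy at B3LYP-D3(BJ)/def2-SVP in the gas phase, with each barrier counted from the complex of the two partners, wherever nothing else is named. Bond orders are Wiberg bond orders in the IAO basis.

What separates C6 from C1, and N3 from C5, on the way? The point at 25% of the stretch of the path in which the bonds change has an electronic energy at B3LYP-D3(BJ)/def2-SVP in the gas phase of 12.6 kcal/mol above the complex of the two partners, with 2.40 Å for C6-C1 (bond order 0.17), 2.52 Å for N3-C5 (0.16). N4 is the middle atom of the three, between the two atoms that take new bonds.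

Where does the transition state lie? The transition state comes at 31% of the stretch of the path in which the bonds change. How high does the energy stand at that saddle point, and does a second level give the same height? The computed answer is a barrier of 12.9 kcal/mol at B3LYP-D3(BJ)/def2-SVP in the gas phase, in electronic energy, above the complex of the two partners, set beside a barrier of 13.0 kcal/mol at ωB97M-V/def2-TZVP//B3LYP-D3(BJ)/def2-SVP in the gas phase, in electronic energy, above the complex of the two partners. How far have the bond changes come there, on a measure other than place along the stretch? Judged by how far the bond changes have come at the transition state, 22% on average (under 40% early, over 60% late), the transition state is early; the per cent of the stretch says where it lies on the way, which is another measure. Of the shape of the path, the calculation says that the path runs in one stage.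

And further along the stretch, what lengths and bond orders do C6-C1 and N3-C5 carry? The point at 48% of the stretch of the path in which the bonds change has an electronic energy at B3LYP-D3(BJ)/def2-SVP in the gas phase of 8.9 kcal/mol above the complex of the two partners, with 2.10 Å for C6-C1 (bond order 0.47), 2.29 Å for N3-C5 (0.41). The path goes on beyond the point at 48% of that stretch: the energy there is still 65.1 kcal/mol above the minimum at the product end of the path. The step as a whole comes to a -56.2 kcal/mol reaction energy at B3LYP-D3(BJ)/def2-SVP in the gas phase, in electronic energy, between the minima at the two ends of the path.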